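What does it take to run this step, `C[C:7](=[O:1])[C@H:5](C1CCC1)[SiH3:6]>>C/[C:7]([O:1][SiH3:6])=[CH:5]/C1CCC1`, and what does its transition state look like?

Start with the forecaster, who tried this blind: it could see the structures, the bonds that change, the level and the medium, and it could see no number from the calculation. So let us read the drawing just as it had to. On the left, C7 carries a methyl group and a double bond to O1, and it is joined to C5, which also bears a cyclobutyl ring and the silyl silicon Si6. On the right, Si6 sits on O1 and C5 is joined to C7 by a double bond, with the methyl group still on C7 and the cyclobutyl ring still on C5. So Si6-O1 forms and Si6-C5 breaks, C7-O1 drops to a single bond, and C5-C7 rises to a double bond.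

The step drawn here, read from left to right, is a 1,3-shift of a silyl group from carbon to oxygen.

Now take the forecaster's reasoning, one piece at a time. The forecaster pictured a cyclic arrangement with Si6 bound to C5 and to O1 at once. It reasoned that this geometry would force poor orbital overlap. It thought the cyclobutyl group on C5 would lower the barrier somewhat, and that the methyl group on C7 would make O1 a somewhat better nucleophile toward silicon. The forecaster concluded that the poor overlap would still set the height of the climb. Turning to the lengths, the forecaster expected Si6-C5 to be stretched past its normal length. It reasoned that Si6-O1 would already be fairly short because silicon-oxygen bonding should develop readily. The forecaster argued that the energy released should tilt the saddle point toward the reactant, but that the nearly symmetric arrangement with both bonds partly made would be central.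

With that in mind, we can open the calculation. There, the level is ωB97M-V/def2-TZVP//B3LYP-D3(BJ)/def2-SVP in the gas phase and the energies are given in free energy (low modes after Grimme, 1 atm), unless something else is named; a barrier is counted from the minimum at the reactant end of the path. Begin with the shape of the path: the path has a single stage, and its saddle point carries a single imaginary frequency of 452i cm-1.

For the climb to that saddle point, the calculation gives a barrier of 30.1 kcal/mol in free energy (low modes after Grimme, 1 atm) above the minimum at the reactant end of the path at ωB97M-V/def2-TZVP//B3LYP-D3(BJ)/def2-SVP in the gas phase. The blind forecast of 35.0 kcal/mol for the barrier in free energy (low modes after Grimme, 1 atm) above the minimum at the reactant end of the path at ωB97M-V/def2-TZVP//B3LYP-D3(BJ)/def2-SVP in the gas phase lies 4.9 kcal/mol over the calculated value. The overall balance of the step is a -7.5 kcal/mol reaction energy in free energy (low modes after Grimme, 1 atm) between the minima at the two ends of the path at ωB97M-V/def2-TZVP//B3LYP-D3(BJ)/def2-SVP in the gas phase.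

Next, follow the atoms, beginning with the bond that breaks. Silicon starts out on carbon with Si6-C5 measuring 1.91 Å at the reactant end of the path, and the next stop on the path has Si6-C5 measuring 2.27 Å at the transition state. The forecast of 2.35 Å for Si6-C5 is 0.08 Å longer than the calculated value and counts as a hit.

On the oxygen side, the optimised structure has Si6-O1 measuring 1.91 Å. The forecast of 2.00 Å for Si6-O1 is 0.09 Å longer than the calculated value and counts as a hit. Next comes Si6-O1 measuring 1.68 Å at the product end of the path.

To see how the electrons are shared out, we need one more convention: the bond orders are of Wiberg's kind, in the IAO basis and the charges are IAO charges, at B3LYP-D3(BJ)/def2-SVP. Silicon shows a charge of 0.62 e on Si6 at the reactant end of the path and then a charge of 0.76 e on Si6 at the transition state. Oxygen shows a charge of -0.41 e on O1 at the reactant end of the path and then a charge of -0.49 e on O1 at the transition state.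

Last comes your question about the look of the transition state, so ask how far each bond has come. The two bonds to silicon show an Si6-O1 bond order of 0.45 and an Si6-C5 bond order of 0.40. The carbon and oxygen frame shows a C5-C7 bond order of 1.32 and a C7-O1 bond order of 1.37. In terms of progress, Si6-O1 has made 55% of its change in bond order, and Si6-C5 has made 55% of its change in bond order. The computed structure also has a synchronicity of 1.00 at the transition state. As for the position of the saddle point on the path, the blind forecast that the transition state would be central holds: the saddle point is central.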